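Which bonds have to be made and broken in `C[c:5]1c(=O)o[cH:1][cH:6][cH:4]1.CS[C:8]#[CH:2]>>CS[C:8]1=[CH:2][C@@:5]2(C)C(=O)O[C@@H:1]1[CH:6]=[CH:4]2`? Two bonds form, C5-C2 and C1-C8, and no bond breaks. The step drawn here, read from left to right, is a Diels-Alder reaction of a 2-pyrone with an alkyne.

Let me take you through the molecules one at a time. The pyrone is `C[c:5]1[cH:4][cH:6][cH:1]oc1=O`, a six-membered ring of five carbons and one oxygen. Walk round it: C5, then the carbonyl carbon, then the ring oxygen, then C1, C6 and C4, and so back to C5. The alkyne is `[CH:2]#[C:8]SC`, and its two carbons are C8 and C2.

What do you find on the reacting atoms? C5 carries the methyl group and is bonded to the carbonyl carbon of the ester group. C1 carries a hydrogen and is bonded to the ring oxygen. On the alkyne, C8 carries the methylthio group through its sulfur, and C2 carries a hydrogen.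

Which end meets which? C5 meets C2, and C1 meets C8. The methyl-bearing carbon of the pyrone bonds to the alkyne carbon with the hydrogen, and the carbon beside the ring oxygen bonds to the alkyne carbon with the sulfur.

What becomes of the bonds between those atoms? Draw the pyrone with alternating bonds, and you have double bonds at C5-C4 and C6-C1, with a single bond at C4-C6. In the product, C5-C4 drops to a single bond, C6-C1 drops to a single bond, and C4-C6 rises to a double bond. C2-C8 goes from a triple bond to a double bond.

The product is `CS[C:8]1=[CH:2][C@:5]2(C)[CH:4]=[CH:6][C@H:1]1OC2=O`. How do you read it? C5 and C1 are now bridgeheads, and three bridges of two atoms each link them: C2 and C8 with their double bond, C4 and C6 with theirs, and the carbonyl carbon and ring oxygen of the ester group, which comes through intact. Count the ring that closes: C5, C2, C8, C1, C6 and C4 make a six-membered ring of carbons. The methyl group stays on C5, and the methylthio group stays on C8.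

At B3LYP-D3(BJ)/def2-SVP in the gas phase: electronic energies, counted from the complex of the two partners; a bond's progress is the share made of its change in Wiberg bond order between the path's two ends. This step's barrier is 23.0 kcal/mol and its reaction energy -31.4 kcal/mol. At the saddle point C5-C2 measures 2.22 Å (bond order 0.32) and C1-C8 measures 2.24 Å (bond order 0.32). At the saddle point the two forming bonds have come 33% of their way on the mean; its class, 375 steps computed alike, has a median of 33%, with eight of ten from 31% to 34%: this step lies at that median. Cut in two at their median reaction energy, -32.2 kcal/mol, these steps part so: the more downhill half has its saddle points at a median of 32%, the other half at 34%: in this class the bonds have come less far at the saddle points of the more downhill steps; this step is of the less downhill half. Beside two other classes computed alike, from the most downhill on, each with its median reaction energy and the median of how far the bonds have come at its saddle points: a diimide reduction of an alkene, 231 steps: -71.4 kcal/mol, 21%; this step's class, 375 steps: -32.2 kcal/mol, 33%; a loss of carbon monoxide from a pyrrole-2,3-dione to an imidoylketene, 227 steps: +38.0 kcal/mol, 74%. In this step's class the bonds have come within 2 points of the class's median in eight of ten or more of the steps: so much to allow for on a next step of the class; less far the more downhill that next step is. At the more reliable ωB97M-V/def2-TZVP the median reaction energy for the loss of carbon monoxide from a pyrrole-2,3-dione to an imidoylketene would be about +29 kcal/mol in place of +38.0 kcal/mol.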